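Which bonds have to be made and broken, by atom label, in `FC(F)(F)/[C:8]([CH+][CH:4]=[CH2:6])=[CH:2]\F>>FC(F)(F)[C:8]1=C[CH+:4][CH2:6][C@@H:2]1F`? As drawn, from left to right, this step is a 4 pi electrocyclic ring closure of a pentadienyl cation. C6-C2 forms, and it is the one new bond of the step. C6-C4 drops to a single bond. C8-C2 drops to a single bond. Those two are the double bonds of the reactant, and no bond breaks outright.

Now the reactant, atom by atom, for later me. It is an open chain of five carbons with an overall positive charge, running C2, C8, an unlabelled carbon, C4, C6. The unlabelled carbon sits between C8 and C4 and bears one hydrogen and the formal positive charge as drawn. The two chain ends are the atoms that have to meet. C6 is a plain methylene end, two hydrogens and nothing else on it. C2, the other end, bears one hydrogen and one fluorine. C4 bears one hydrogen. C8 bears no hydrogen; it carries the trifluoromethyl group, the one substituent on the interior of the chain. The double bond between C2 and C8 is drawn with a fixed geometry: the fluorine on C2 stands cis to the trifluoromethyl group on C8 and trans to the unlabelled carbon.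

The product is a five-membered carbon ring closed by C6-C2. C2 is now a stereocentre as drawn, bearing hydrogen, fluorine, C6 and C8, and C6 is a ring methylene. The one double bond of the ring is drawn between C8 and the unlabelled carbon, and the formal positive charge is drawn on C4.

Counted from the reactant at its lowest located minimum: electronic energies, gas phase, geometries from B3LYP-D3(BJ)/def2-SVP throughout. The barrier of this step: 15.5 kcal/mol at B3LYP/def2-SVP; 14.3 kcal/mol at B3LYP-D3(BJ)/def2-SVP; the move, -1.2 kcal/mol. The class's own record, 188 steps computed alike: a median move of -1.3 kcal/mol, eight of ten from -2.4 kcal/mol to -0.2 kcal/mol: this step lies inside that span. The barrier at B3LYP/def2-SVP with the class's median added came within 1.1 kcal/mol of the barrier at B3LYP-D3(BJ)/def2-SVP in eight of ten or more of these steps: allow for as much on a next step of the class. On this step itself 15.5 kcal/mol with the median added gives 14.2 kcal/mol, 0.1 kcal/mol from the 14.3 kcal/mol at B3LYP-D3(BJ)/def2-SVP: within that allowance; without the median added the miss is 1.2 kcal/mol; this step is one of the 188 steps counted.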